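`N#CC[N:2]=[N+:9]=[N-:3].O=C[CH:4]=[CH2:8]`

Two bonds have to be made: N2-C4 forms and N3-C8 forms. No bond is broken outright. The partners are the azide `N#CC[N:2]=[N+:9]=[N-:3]`, which carries a cyanomethyl group on N2, and the enal `O=C[CH:4]=[CH2:8]`, whose aldehyde group stands on C4. The product is `N#CC[N:2]1[N:9]=[N:3][CH2:8][C@H:4]1C=O`.

What does the drawing say about the rest of the skeleton? In the azide, N2, N9 and N3 stand in a row, with a formal positive charge on N9 and a formal negative charge on N3. In the product N2-N9 drops to a single bond, and C4-C8 drops to a single bond as well. The ring of the product has five members: N2, N9, N3, C8 and C4. C4 becomes a stereocentre, and it keeps its aldehyde group. C8 is the unsubstituted methylene end of the alkene.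

The two ends of the azide are unlike, and so are the two ends of the alkene. That leaves several things open. Does the ring close in a single passage over one saddle point, or is there a stop on the way? Where on the path does the saddle point lie? How long are the two new bonds there, and what does the climb cost?

Take the course of the path as a whole. In the calculation the path runs in one stage. The reacting atoms form a ring of five atoms at the saddle point, and the enal is s-trans there.

Following the bonds calls for a measure of bonding and a convention for energies. For the former, the bond orders are of Wiberg's kind, in the IAO basis and the charges are IAO charges. For the latter, barriers are counted from the complex of the two partners; unless something else is named they are given in electronic energy, in the gas phase, at B3LYP-D3(BJ)/def2-SVP.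

Where is the top, and how do N2-C4 and N3-C8 stand there? The thing to look at is the pair of gaps between the azide's ends and the alkene's carbons: at 45% of the stretch of the path in which the bonds change the electronic energy at B3LYP-D3(BJ)/def2-SVP in the gas phase is 18.4 kcal/mol above the complex of the two partners, with N2-C4 at 2.15 Å (bond order 0.30), N3-C8 at 2.09 Å (0.40).

How is that position to be judged? On this, judged by how far the bond changes have come, the transition state is early.

How does each new bond proceed on its own scale of change? For one contact, N3-C8 reaches half of its change at 52% of the stretch of the path in which the bonds change. For the other, N2-C4 reaches half of its change at 60% of that stretch.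

What does the molecule look like beyond the top, on the side of the product? The same two distances and their bond orders are the things to watch, along with the energy relative to the complex: at 74% of the stretch of the path in which the bonds change the electronic energy at B3LYP-D3(BJ)/def2-SVP in the gas phase is 7.5 kcal/mol above the complex of the two partners, with N2-C4 at 1.86 Å (bond order 0.65), N3-C8 at 1.77 Å (0.78).

What, finally, is the cost of the climb? The optimised path itself has an 18.4 kcal/mol barrier in electronic energy above the complex of the two partners at B3LYP-D3(BJ)/def2-SVP in the gas phase. A single-point energy on the same geometries yields a 22.3 kcal/mol barrier in electronic energy above the complex of the two partners at ωB97M-V/def2-TZVP//B3LYP-D3(BJ)/def2-SVP in the gas phase.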